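A tert-butyl group and a carbonyl azide chain sit on the six-membered benzene ring of `CC(C)(C)c1cccc(C(=O)N=[N+]=[N-])c1`, meta to each other, and the other four ring carbons each bear hydrogen. With labels on the reacting atoms, the step is `CC(C)(C)c1ccc[c:2]([C:7](=O)[N:9]=[N+:6]=[N-:8])c1>>CC(C)(C)c1ccc[c:2]([N:9]=[C:7]=O)c1.[N:6]#[N:8]`. The step drawn here, read from left to right, is a Curtius rearrangement.

The carbonyl azide chain is joined to the ring through C2, and both ring carbons next to C2 bear hydrogen. The tert-butyl group stands on a ring carbon one position away from one of these neighbours; it consists of a quaternary carbon with three methyl groups, and none of its bonds changes. C7 is the carbonyl carbon. It has a double bond to an unlabelled oxygen, a single bond to the ring carbon C2 and a single bond to N9. From N9 the azide continues through N6 to N8, drawn with a double bond between each pair. N6 carries a formal plus charge, N8 carries a formal minus charge and N9 carries none.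

Two bonds break in this step: C2-C7, which ties the carbonyl carbon to the ring, and N9-N6, which ties N9 to the other two azide nitrogens. One bond forms, C2-N9. In the same step, C7-N9 rises to a double bond and N6-N8 rises to a triple bond. The new feature of `CC(C)(C)c1ccc[c:2]([N:9]=[C:7]=O)c1` is the isocyanate group on C2, joined to the ring through N9. The other product, `[N:6]#[N:8]`, holds N6 and N8, and neither atom bears a formal charge.

Electronic energies in the gas phase, barriers from the reactant at its lowest located minimum; both levels on geometries from B3LYP-D3(BJ)/def2-SVP. Between M06-2X/def2-TZVP and ωB97M-V/def2-TZVP this step's barrier moves by -4.2 kcal/mol: from 36.0 kcal/mol to 31.8 kcal/mol. In its class, 203 steps computed alike, the same change comes to -3.8 kcal/mol in the median and to between -4.3 kcal/mol and -3.4 kcal/mol in eight of ten: this step lies inside that span. What to allow for on a next step of this class computed alike: 0.5 kcal/mol around the barrier at M06-2X/def2-TZVP with the class's median added, as in eight of ten or more of these steps. Tried on this step: 32.2 kcal/mol expected, 31.8 kcal/mol found at ωB97M-V/def2-TZVP: off by 0.4 kcal/mol, inside the allowance.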